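The forecaster in this case had the structures, the bonds that change, the level, the medium and the question; it saw no length, no bond order and no energy from the calculation. The reaction as drawn is `c1c(N(C)C)ccc([C@H]2C(=C(O)C(=O)N2C[C@@H:4]([CH3:7])[O:6][C:3](C)=[O:5])C(c2ccc(C)cc2)=O)c1>>[C:3](C)([OH:5])=[O:6].CN(C)c1ccc(cc1)[C@H]1C(=C(C(=O)N1C[CH:4]=[CH2:7])O)C(=O)c1ccc(C)cc1`. The drawing shows a loss of acetic acid from an acetate.

The drawing gives the connections. In the reactant, C4 carries O6 and the methyl carbon C7, and C7 carries H7. C3 is singly bonded to O6 and doubly bonded to O5. Between the two sides, O6-C4 breaks, C7-H7 breaks and O5-H7 forms. C3-O5 drops to a single bond, while C3-O6 and C4-C7 each rise to a double bond.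

The forecaster pictured a cyclic transition state in which O5 would act as an internal base toward H7. It reasoned that the carbon-oxygen bond should break ahead of the proton transfer. It expected C4 to gain some carbocation character and the acetate unit to become carboxylate-like. It expected H7 to be roughly shared between C7 and O5.

For the height of the barrier, the forecaster judged that a secondary C4 should help compared with a primary ester. The forecaster reasoned that the amide-like nitrogen of the lactam could give no assistance. It argued that the inductive pull of that nitrogen should raise the barrier a little above that of a simple secondary acetate. The unactivated methyl group should give its hydrogen no acidifying help. The forecaster assumed that the distant aminoaryl, enol and ketone groups would have little effect. It expected the free energy barrier to lie close to the electronic one. It expected both O6-C4 and C7-H7 to be stretched at the transition state.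

The source of the energies and coordinates is OrbMol v2, a neural network potential. The potential aims to copy ωB97M-V with def2-TZVPD. The electronic energies were corrected by a small network taught on similar steps at the potential's target DFT level. Gas-phase free energy (low modes after Grimme, at 298 K and 1 atm) is meant, measured from the reactant-side minimum.

The calculation arrives at an activation barrier of 42.3 kcal/mol; the blind guess of 46.0 kcal/mol for the barrier lay 3.7 kcal/mol too high. The step carries a 9.9 kcal/mol reaction energy, from the first minimum to the last, where the products lie together as one complex. One starting conformer underlies the barrier.

The geometry comes next, beginning with the new bond to hydrogen. The optimised structures have an O5-H7 separation of 1.33 Å at the saddle beside O5-H7 of length 0.97 Å at the product end of the path.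

The bond orders are Wiberg values, computed with GFN2-xTB. The three bonds that form or break show O5-H7 with a bond order of 0.34 at the saddle, O6-C4 with a bond order of 0.29 and C7-H7 with a bond order of 0.47. The remaining bonds on the list show C3-O5 with a bond order of 1.42, C3-O6 with a bond order of 1.48 and C4-C7 with a bond order of 1.40.

Two lengths remain to be set against the forecast. For the carbon-oxygen bond that breaks, the computed reactant geometry has O6-C4 of length 1.45 Å at the reactant end of the path. Opposite this stands O6-C4 measuring 2.05 Å at the transition state, and the guess of 2.10 Å for O6-C4 turned out 0.05 Å too long.

The carbon-hydrogen bond that breaks is the last to compare. Its computed values begin with C7-H7 of length 1.09 Å at the reactant end. The saddle point gives C7-H7 measuring 1.30 Å at the transition state. The forecast of 1.30 Å for C7-H7 proved right to the printed digit. The correction enters the electronic energy only, and the thermal terms are the potential's own.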